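`C[C@@:8]12CC[C@@H:1]([N:3]=[N:6]1)[N:7]=[N:2]2>>C[C:8]1=[N:6][N:3]=[CH:1]CC1.[N:7]#[N:2]`

`C[C@:8]12[C@H](CC#N)C[C@H:1]([N:3]=[N:6]1)[N:7]=[N:2]2>>C[C:8]1=[N:6][N:3]=[CH:1]C[C@H]1CC#N.[N:7]#[N:2]`

One class holds both reactions shown: taken from left to right as drawn, either one is a retro-Diels-Alder loss of dinitrogen from the bridged adduct of an azine and an alkene or allene.

In the hydrogen member and the cyanomethyl member alike, the left-hand side is one bicyclic molecule whose bridgehead carbons, C1 and C8, are joined by three bridges of two atoms each: the nitrogen pair N3 and N6, the nitrogen pair N7 and N2, and a pair of carbons. C8 carries a methyl group and C1 a hydrogen. The right-hand side of each member holds two separate molecules: dinitrogen and a six-membered ring of four carbons and two nitrogens. The dinitrogen consists of N2 and N7, and the ring contains C1, N3, N6 and C8. Two bonds break, C8-N2 and N7-C1. C8-N6 rises to a double bond, and so does C1-N3. N2-N7 rises to a triple bond, and N3-N6 drops to a single bond. The one changed group stands on the bridge carbon bonded to C8: in the hydrogen member this carbon is a methylene, and in the cyanomethyl member the cyanomethyl group replaces one of its hydrogens. This carbon is next to C8 on both sides of the reaction, and one methylene separates it from C1.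

Structures are not part of the comparison: reactants and products are those optimised at B3LYP-D3(BJ)/def2-SVP for both levels; a difference of 1.0 kcal/mol or less is too close to call; above that, the lower reaction energy is the more negative or less positive one; neither the kind of energy nor the medium changes: each number is an electronic reaction energy in the gas phase; a reaction energy is, for both members, the difference between the separate, relaxed molecules of the two sides, left-hand side subtracted from right-hand side.

For the reaction energy at B3LYP-D3(BJ)/def2-SVP the calculation returns -32.3 kcal/mol for the hydrogen member and -33.5 kcal/mol for the cyanomethyl member; the two differ by 1.2 kcal/mol, with the cyanomethyl member the lower.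

At B3LYP-D3(BJ)/def2-TZVP the hydrogen member shows a reaction energy of -37.3 kcal/mol, the cyanomethyl member one of -38.7 kcal/mol; the two differ by 1.4 kcal/mol, with the cyanomethyl member the lower.

The cyanomethyl member's reaction energy less the hydrogen member's equals the energy of an exchange on paper, in which the cyanomethyl member's reaction runs forwards and the hydrogen member's backwards.

As the level changes, the hydrogen member's reaction energy shifts by -5.0 kcal/mol, the cyanomethyl member's by -5.2 kcal/mol; the difference reads -1.2 kcal/mol at B3LYP-D3(BJ)/def2-SVP and -1.4 kcal/mol at B3LYP-D3(BJ)/def2-TZVP and so changes by 0.2 kcal/mol.

In this class, where 416 pairs of 385 reactions are counted, 0.2 kcal/mol is the median size of a difference's change, 5.7 kcal/mol that of a reaction energy's shift; in eight pairs out of ten the change is 0.5 kcal/mol or less; a lower member can be named at B3LYP-D3(BJ)/def2-SVP in 191 pairs: at B3LYP-D3(BJ)/def2-TZVP the same member is lower in 182, the other in none, and the call is too close in 9; this pair was itself counted for the class.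

Looking ahead to the next pair of this class, carry the difference at B3LYP-D3(BJ)/def2-SVP over unchanged; eight times out of ten the difference at B3LYP-D3(BJ)/def2-TZVP lies within 0.5 kcal/mol of that; the lower member stays the lower in 182 of 191 pairs that can be ranked; one reaction energy alone shifts by 5.7 kcal/mol in the median, at least double the 0.2 kcal/mol of a difference; agreement between the two settings is counted; the accuracy of either level is a separate matter.

In this pair the difference changes by 0.2 kcal/mol, within the rule's 0.5 kcal/mol; the cyanomethyl member stays the lower member, at B3LYP-D3(BJ)/def2-SVP and at B3LYP-D3(BJ)/def2-TZVP.

How often such an estimate holds was counted on some computed cases of the class; for further cases it may hold less often.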